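Take the drawing in front of you and read off what sits on the reacting atoms: `C=[C:9]([O:5]C)/[C:6](N)=[CH:4]/N>>C=[C:9]=[C:6](N)[CH:4](N)[O:5]C`. This step is classed by the bonds that change in it: a carbon-oxygen bond forms, a carbon-oxygen bond breaks, a carbon-carbon single bond becomes a double bond and a carbon-carbon double bond becomes a single bond; the other members are steps that start from one molecule, taken from two public data sets and computed anew, that share this pattern. In the steps of one class the same bonds change and the same ones share an atom; the members have at most 10 non-hydrogen atoms.

What do you see in the reactant? It is a diene, and three of its carbons carry a group through a heteroatom. C9 holds the methoxy group through O5, and it is joined by a double bond to a methylene end. Its neighbour C6 carries an amino group. C4, at the other end of the diene, carries a second amino group and one hydrogen, and it is joined to C6 by a double bond. Which bonds have to change? O5 is bonded to C9 in the reactant and to C4 in the product. C9-O5 breaks and C4-O5 forms. C6-C4 drops to a single bond, and C9-C6 rises to a double bond. At the saddle point, C4, O5, C9 and C6 form a ring of four atoms. What do you have in the product? It is an allene: C9 bears only its two double bonds, C6 bears its double bond to C9 and an amino group, and C4, a saturated carbon, bears an amino group, the methoxy group and a hydrogen.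

On geometries from B3LYP-D3(BJ)/def2-SVP throughout: electronic energies in the gas phase, with barriers from the minimum at the reactant end of the path. 75.5 kcal/mol at M06-2X/def2-TZVP, 70.8 kcal/mol at ωB97M-V/def2-TZVP: this step's barrier moves by -4.7 kcal/mol between the two. In its class, 302 steps computed alike, the same change comes to -3.6 kcal/mol in the median and to between -4.7 kcal/mol and -2.9 kcal/mol in eight of ten: this step lies at the lower edge of that span. For a next step of this class computed alike, add the class's median to its barrier at M06-2X/def2-TZVP and allow 1.1 kcal/mol either way for the barrier at ωB97M-V/def2-TZVP: eight of ten or more of the counted steps lay inside. If nothing is added, this step's barrier at M06-2X/def2-TZVP is 4.7 kcal/mol off the one at ωB97M-V/def2-TZVP; the class's median added gives a sum of 71.9 kcal/mol, 1.1 kcal/mol away: within the allowance. This step is one of the 302 steps counted.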